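How high is the barrier when this iron complex delivers a hydrogen to this ketone? An exam answer begins with the drawing, which pairs an aryl ketone in a sulfur ring with an iron dihydride carbonyl complex.

`C=C(C)[C@@H]1C[C:1](=[O:9])c2cc(Cl)ccc2S1.[FeH2:7]<-1<-2(<-[C-]#[O+])<-[P:8](CC[NH:3]1CC[P:6]2(C)C)(C)C>>C=C(C)[C@@H]1C[C@H:1]([O-:9])c2cc(Cl)ccc2S1.[FeH+:7]<-1<-2(<-[P:6](C)(CC[NH:3]2CC[P:8]1(C)C)C)<-[C-]#[O+]`

An arrow in the drawing is a bond whose two electrons come from the ligand. Reading the metal first, Fe7 carries the hydrides H7a and H7b besides N3, P6 and P8, and H3 sits on N3. The ligands on Fe7 at the start include carbon monoxide and an amine pincer with two dimethylphosphino arms. Ethane bridges link N3 to P6 and to P8, and each phosphorus carries methyl groups. On the organic partner, O9 sits on C1, which lies in a ring holding sulfur and fused to a benzene ring. That benzene ring bears chlorine, and an isopropenyl group sits on the ring carbon next to sulfur. What happens here is a hydride transfer from iron to a carbonyl carbon, which gives an ion pair. In the drawing C1-H7b forms while Fe7-H7b breaks. Behind both energies and geometries stands OrbMol v2, a neural network potential. At the start the two drawn molecules form one complex. The complex was taken as a singlet throughout.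

The forecaster was given the structures, the type of step, the method and a remark on the start, but no number. The forecaster read the metal as a low-spin iron centre and placed H7a opposite H7b, a position it took to make H7b unusually hydridic. It reasoned that the carbon monoxide withdrew some density, while the phosphino arms and the amine kept the metal rich and the little methyl groups left H7b open to approach. It judged C1 fairly electrophilic, helped slightly by the chlorine-bearing ring and only modestly hindered, with the isopropenyl group remote from the changing bonds. The key help, in its view, came from H3, whose hydrogen bond to O9 was to strengthen as negative charge built on that oxygen. That assistance was to ease the penalty for parting charges in the gas phase, although the vacant site opposite H7a was judged to gain only weak stabilisation. It therefore looked for a step level or mildly uphill, with a low barrier from a hydrogen-bonded start. It pictured a roughly central saddle point, slightly early in bond formation.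

OrbMol v2 imitates ωB97M-V/def2-TZVPD; a small network trained at that level on similar steps corrected its electronic energies. Zero-point energy is missing from the electronic energies, and a hydrogen moves in this step. Values are gas-phase electronic energy, measured from the starting minimum. The step takes a climb of 5.8 kcal/mol to the saddle point. A single arrangement and conformer of the partners was followed, and a lower one may exist. The guess for the barrier, 9.0 kcal/mol, proved 3.2 kcal/mol too high. The end lies at 0.9 kcal/mol against the start, which counts as level.

Next come the atoms in the transfer. C1-H7b is 1.65 Å at the saddle. The guess of 1.60 Å for C1-H7b in the transition structure ended up 0.05 Å too short. Fe7-H7b is 1.66 Å in the transition structure. For Fe7-H7b at the transition state the forecast came to 1.70 Å, 0.04 Å too long. The contacts around the ketone oxygen follow. O9···H3 is 1.79 Å in the transition structure, and at the saddle point N3-H3 is 1.03 Å. O9-C1 is 1.25 Å at the saddle. The other bonds to the metal complete the picture. Fe7-H7a comes to 1.54 Å in the transition state. Fe7-P8 measures 2.19 Å in the transition state, and at the saddle point Fe7-P6 reads 2.18 Å. At the saddle point Fe7-N3 measures 2.07 Å. No bond lengths are given for the start and the end, as too few were checked.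

The final drawing puts H7b on C1, gives O9 a negative charge and gives Fe7 a positive charge. At the end H3 is still on N3 and holds O9, and the two ions lie together as a pair. Though it is not drawn, at the end H7b is still held by Fe7 as well.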